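`C/[N+:3]([O-:6])=[CH:9]/c1ccccc1F.FC(F)(F)[C:8]#[CH:2]>>C[N:3]1[O:6][CH:2]=[C:8](C(F)(F)F)[C@H:9]1c1ccccc1F`

`C/[N+:3]([O-:6])=[CH:9]/c1cccc(Cl)c1.FC(F)(F)[C:8]#[CH:2]>>C[N:3]1[O:6][CH:2]=[C:8](C(F)(F)F)[C@@H:9]1c1cccc(Cl)c1`

The pair shown is made of two reactions of a single class: each time, from left to right as drawn, a 1,3-dipolar cycloaddition of a nitrone to an alkyne.

Common to both members: the alkyne `[CH:2]#[C:8]C(F)(F)F`, with hydrogen on C2 and the trifluoromethyl group on C8, and the nitrone core, where N3 carries a methyl group and O6 and is double-bonded to C9. Left-hand side of each reaction: these two separate molecules, with a formal plus charge on N3 and a formal minus charge on O6. Right-hand side: one molecule, holding a five-membered ring of N3, O6, C2, C8 and C9, with the formal charges gone.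

The bond changes are the same in both members. Two bonds are new on the right: C9-C8 forms and O6-C2 forms. C9-N3 drops to a single bond. C8-C2 is drawn triple on the left and double on the right. No link between two atoms is gone outright as drawn.

The one changed group is the aryl ring on C9: 2-fluorophenyl in the 2-fluorophenyl member, 3-chlorophenyl in the 3-chlorophenyl member. On both sides of each reaction this ring is attached directly to C9, an atom whose bonds change. The halogen stands out on that ring, away from the atoms whose bonds change: fluorine on the ring carbon adjacent to the one attached to C9, chlorine one ring carbon further round.

Lower means further towards the negative; at 1.0 kcal/mol or less apart, two reaction energies are too close to call; right-hand side less left-hand side, taken between the separate, relaxed molecules of the two sides: that is either member's reaction energy; structures are not part of the comparison: reactants and products are those optimised at B3LYP-D3(BJ)/def2-SVP for both levels; neither the kind of energy nor the medium changes: each number is an electronic reaction energy in the gas phase.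

For the reaction energy at B3LYP-D3(BJ)/def2-SVP the calculation returns -52.2 kcal/mol for the 2-fluorophenyl member and -53.1 kcal/mol for the 3-chlorophenyl member; the two differ by 0.9 kcal/mol: too close to call.

At B3LYP-D3(BJ)/def2-TZVP the 2-fluorophenyl member shows a reaction energy of -43.5 kcal/mol, the 3-chlorophenyl member one of -44.8 kcal/mol, so that the 3-chlorophenyl member lies 1.3 kcal/mol lower.

Run the 3-chlorophenyl member's reaction forwards and the 2-fluorophenyl member's backwards, on paper: the energy of that exchange is the 3-chlorophenyl member's reaction energy less the 2-fluorophenyl member's.

Between B3LYP-D3(BJ)/def2-SVP and B3LYP-D3(BJ)/def2-TZVP the shifts in reaction energy are +8.7 kcal/mol for the 2-fluorophenyl member, +8.3 kcal/mol for the 3-chlorophenyl member; the difference was -0.9 kcal/mol and becomes -1.3 kcal/mol: a change of 0.4 kcal/mol.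

For this class the count runs over 301 pairs, which draw on 307 reactions: the median shift of a reaction energy is 7.6 kcal/mol in size, the median change of a difference 0.6 kcal/mol; eight in ten differences change by 1.0 kcal/mol or less; 193 pairs can be ranked at B3LYP-D3(BJ)/def2-SVP, and at B3LYP-D3(BJ)/def2-TZVP the ranking is unchanged in 177, reversed in none and lost, as too close, in 16; this pair is one of the pairs counted for the class.

For one more pair from the class, carry the difference at B3LYP-D3(BJ)/def2-SVP over unchanged; eight times out of ten the difference at B3LYP-D3(BJ)/def2-TZVP lies within 1.0 kcal/mol of that; the ranking is kept in 177 of 193 ranked pairs; one reaction energy alone shifts by 7.6 kcal/mol in the median, at least double the 0.6 kcal/mol of a difference; the counts compare one setting with the other and give no verdict on either level.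

This pair's own difference changes by 0.4 kcal/mol between the two settings, within the rule's 1.0 kcal/mol; and a ranking is possible at B3LYP-D3(BJ)/def2-TZVP (the 3-chlorophenyl member lower) but not at B3LYP-D3(BJ)/def2-SVP.

How often such an estimate holds was counted on some computed cases of the class; for further cases it may hold less often.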